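We start at the board with the drawing alone, `C=[C:3]=[CH2:7].C[N:5](O)[C:8]#N>>C=[C:3]([CH2:7][C:8]#N)[N:5](C)O`, where partner A is `C[N:5](O)[C:8]#N`, which bears N5 and C8, and partner B is `C=[C:3]=[CH2:7]`, which bears C3 and C7. The forecaster thought first of a concerted addition in a four-centre arrangement, and it expected poor orbital overlap there. On the drawing, C7-C8 forms, N5-C3 forms, N5-C8 breaks and C3-C7 drops to a single bond, and the reacting atoms make a ring of four. The forecaster reasoned that the cyano group should help somewhat because a cyano carbon could bridge two atoms through its linear triple bond. N5 with its hydroxyl and methyl should be a reasonable nucleophile toward the central carbon C3. The forecaster argued that cleaving N5-C8 would cost a great deal because lone-pair delocalisation into the cyano group should give that bond partial double-bond character. The forecaster expected C7-C8 to compensate only weakly in a four-centre arrangement. The forecaster inferred a figure for the barrier from these costs.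

For the geometry, the forecaster pictured N5-C3 as forming by nucleophilic attack and expected it to be still incomplete. It expected N5-C8 to be stretched considerably with C8 already leaning toward C7. The forecaster judged that bond making and bond breaking would stand level, and it concluded that the transition state would be central.

Now we go to the calculation, and we take the bonds one at a time, each with its number before we move on. Along the path we read an N5-C3 distance of 1.43 Å at the product end of the path and an N5-C3 distance of 2.19 Å at the transition state. The forecast of 2.00 Å for N5-C3 is 0.19 Å shorter than the calculated value. The neighbouring bond on the board comes in with an N5-C8 distance of 1.34 Å at the reactant end of the path and an N5-C8 distance of 1.48 Å at the transition state. The forecast of 1.90 Å for N5-C8 is 0.42 Å longer than the calculated value. The new carbon-carbon bond shows a C7-C8 distance of 1.76 Å and a C7-C8 distance of 1.47 Å at the product end of the path.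

Lengths alone leave us asking how far each bond has come, so we need a measure for that. Here the charges are IAO charges and the bond orders are of Wiberg's kind, in the IAO basis, at B3LYP-D3(BJ)/def2-SVP. C7-C8 has covered 57% of the way to its product bond order at the transition state, N5-C3 has covered 30% of the way to its product bond order and N5-C8 has covered 24% of the way to its product bond order. The three forming and breaking bonds have made 37% of their change in bond order on average, and the calculation puts a synchronicity of 0.73 at the transition state beside that. The blind forecast that the transition state would be central does not hold: this is an early transition state. As for the sequence, along the path C7-C8 changes before N5-C8. The path runs in one stage.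

We can also pair atoms with themselves along the path. The cyano carbon carries 0.20 e on C8 at the reactant end of the path and 0.14 e on C8 at the transition state. The methylene end of partner B carries -0.32 e on C7 at the reactant end of the path and -0.34 e on C7 at the transition state. We glance at the frontier orbitals next. The gap from the HOMO of partner A to the LUMO of partner B at B3LYP-D3(BJ)/def2-SVP, 7.4 eV, and the gap from the HOMO of partner B to the LUMO of partner A at B3LYP-D3(BJ)/def2-SVP, 7.3 eV, are about the same.

That leaves the energies, the part of the board we have kept for the end. Before we write any down, the level is ωB97M-V/def2-TZVP//B3LYP-D3(BJ)/def2-SVP in the gas phase and the energies are given in electronic energy, unless something else is named; a barrier is counted from the complex of the two partners. We ask what each partner pays to reach its shape, and the electronic distortion energy of partner B at B3LYP-D3(BJ)/def2-SVP in the gas phase, 14.1 kcal/mol, is smaller than that of partner A, 34.0 kcal/mol. Once distorted, the two partners meet with an electronic interaction energy of -7.5 kcal/mol between the two distorted partners at the transition state at B3LYP-D3(BJ)/def2-SVP in the gas phase. The step as a whole comes to a reaction energy of -33.6 kcal/mol in electronic energy between the minima at the two ends of the path at ωB97M-V/def2-TZVP//B3LYP-D3(BJ)/def2-SVP in the gas phase. For the climb itself, with the saddle point and the minima on both sides kept as optimised at B3LYP-D3(BJ)/def2-SVP, the barrier in electronic energy above the complex of the two partners in the gas phase comes to 48.6 kcal/mol at B3LYP-D3(BJ)/def2-SVP, 53.3 kcal/mol at M06-2X/def2-TZVP and 52.9 kcal/mol at ωB97M-V/def2-TZVP. The blind forecast of 35.0 kcal/mol for the barrier in electronic energy above the complex of the two partners at ωB97M-V/def2-TZVP//B3LYP-D3(BJ)/def2-SVP in the gas phase lies 17.9 kcal/mol under the calculated value.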